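`C1CC1[C:2]#[N+:5][O-:9].N#C/[CH:7]=[CH:8]/Cl`

The ring of five reacting atoms at the transition state consists of C2, N5, O9, C7 and C8, and it belongs to the step `C1CC1[C:2]#[N+:5][O-:9].N#C/[CH:7]=[CH:8]/Cl>>N#C[C@H:7]1[O:9][N:5]=[C:2](C2CC2)[C@@H:8]1Cl`. One partner is a nitrile oxide: C2 carries a cyclopropyl group and is joined by a triple bond to N5, and N5, with a formal positive charge, is bonded to O9, with a formal negative charge. The other partner is an alkene: C7 carries a cyano group, C8 carries a chlorine atom, each of these two carbons has one hydrogen, and the cyano group and the chlorine atom stand on opposite sides of the double bond as drawn. The chain C2, N5, O9 has two ends and the alkene has two carbons, so two pairings of ends and carbons exist. The drawn product carries one of them: O9 is bonded to the carbon with the cyano group, and C2 to the carbon with the chlorine atom. Two bonds form, C2-C8 and O9-C7, and they close a five-membered ring that runs O9, N5, C2, C8, C7. In this product N5 and C2 are joined by a double bond, and neither N5 nor O9 has a formal charge. C7 and C8 each end up with four single bonds, and both are drawn as stereocentres. The cyclopropyl group, the cyano group and the chlorine atom stay on the carbons that carry them in the two partners.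

No structure was relaxed in a solvent: each number there rests on single points at the gas-phase geometries and is set against the gas phase; energies are electronic, at B3LYP-D3(BJ)/def2-SVP, the barrier counted from the complex of the two partners; 0.5 kcal/mol or less counts as about the same. The calculation gives this step a barrier of 16.0 kcal/mol in the gas phase. In the conductor-like model acetonitrile lowers the barrier by 0.1 kcal/mol and toluene leaves it unchanged to the tenth of a kcal/mol: both count as about the same as in the gas phase. In SMD acetonitrile lowers the barrier by 0.6 kcal/mol and toluene raises it by 0.1 kcal/mol: the second counts as about the same as in the gas phase. For each solvent the two continuum models, the conductor-like one and SMD, give barriers within 0.5 kcal/mol of each other. Charges are IAO charges. The labelled atoms are C2, N5 and O9 of the nitrile oxide and C7 and C8 of the alkene: C2-C8 and O9-C7 form, C2-N5 drops to a double bond, and C8-C7 drops to a single bond. The labelled atoms bear 0.12 e less charge, whatever its sign, at the transition state than at the reactant end of the path. In every 100 steps computed alike whose labelled atoms bear over 0.10 e less charge, signs aside, at the transition state, acetonitrile in the conductor-like model lowers the barrier in 31, raises it in 33 and leaves it about the same in 36: this step belongs to the 36 with about the same barrier; in SMD acetonitrile lowers this step's barrier.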